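What a forecaster gets here is what I get at the whiteboard before any computing starts: the drawn structures, the list of bonds that change, the level, the medium and the question. It gets no number of the calculation, neither an energy nor a length.

Partner A is `[BH3-:8][NH3+:1]`, which bears N1, H8, B8 and H1, and partner B is `C/[N:3]=[CH:5]/C1CC1`, which bears N3 and C5. Partner A has one boron joined to one nitrogen. The boron carries three hydrogens and a formal negative charge, and the nitrogen carries three hydrogens and a formal positive charge. Partner B has a carbon-nitrogen double bond, with a methyl group on N3 and a cyclopropyl group on C5. Two bonds must form, H1-N3 and H8-C5, and two must break, H1-N1 and B8-H8. C5-N3 drops to a single bond.

The forecaster pictured both hydrogens crossing in one cyclic arrangement. It reasoned that no separation of charge would be needed. The forecaster reasoned that ordering the two partners into one ring-like arrangement would cost free energy, and that this cost should enter the barrier.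

The forecaster argued that the boron end would be the more reluctant partner, because breaking B8-H8 should cost the most. It expected the hydride transfer to be the leading motion. H8 should lie near the midpoint between B8 and C5. The proton transfer should trail, because H1-N1 should be strong and should loosen only once boron began to lose its hydridic character. H1 should still sit closer to N1, which would leave H1-N3 stretched. The forecaster concluded that one transfer near its midpoint and the other somewhat behind would make a central transition state.

Now to what the calculation gives. Energies are given in free energy (low modes after Grimme, 1 M) at M06-2X/def2-TZVP//B3LYP-D3(BJ)/def2-SVP in the gas phase, unless something else is named, and a barrier is counted from the complex of the two partners. The path runs in one stage, with a single saddle point to look at.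

A first figure for the climb is a barrier in electronic energy above the separated molecules at B3LYP-D3(BJ)/def2-SVP in the gas phase that comes to 6.5 kcal/mol. The computed figure for the step from the complex is a barrier in free energy (low modes after Grimme, 1 M) above the complex of the two partners at M06-2X/def2-TZVP//B3LYP-D3(BJ)/def2-SVP in the gas phase that comes to 21.2 kcal/mol. The blind forecast of 23.0 kcal/mol for the barrier in free energy (low modes after Grimme, 1 M) above the complex of the two partners at M06-2X/def2-TZVP//B3LYP-D3(BJ)/def2-SVP in the gas phase came out 1.8 kcal/mol too high, which counts as a hit.

For the whole step the calculation has a reaction energy in free energy (low modes after Grimme, 1 M) between the minima at the two ends of the path at M06-2X/def2-TZVP//B3LYP-D3(BJ)/def2-SVP in the gas phase that comes to -17.2 kcal/mol.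

What does each partner pay to reach the saddle point? The electronic distortion energy of partner B at B3LYP-D3(BJ)/def2-SVP in the gas phase, 8.6 kcal/mol, is smaller than that of partner A, 34.7 kcal/mol. Against that bill stands an electronic interaction energy of -36.9 kcal/mol between the two distorted partners at the transition state at B3LYP-D3(BJ)/def2-SVP in the gas phase.

Next comes the geometry, starting on the nitrogen side. The optimised structure has H1-N3 measuring 1.26 Å at the transition state. The forecast of 1.60 Å for H1-N3 came out 0.34 Å too long. For scale, the path ends with H1-N3 measuring 1.02 Å at the product end of the path. The bond that H1 has to give up runs through H1-N1 measuring 1.05 Å at the reactant end of the path and H1-N1 measuring 1.32 Å at the transition state.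

On the carbon side, the saddle point shows H8-C5 measuring 1.65 Å. The forecast of 1.55 Å for H8-C5 came out 0.10 Å too short, which counts as a hit. For scale again, the path ends with H8-C5 measuring 1.12 Å at the product end of the path. The bond that H8 has to give up runs through B8-H8 measuring 1.23 Å at the reactant end of the path and B8-H8 measuring 1.32 Å at the transition state.

How far have the bonds come at that point? Bond orders are Wiberg bond orders in the IAO basis and charges are IAO charges, at B3LYP-D3(BJ)/def2-SVP. Around H1 the calculation has an H1-N3 bond order of 0.47 at the transition state and an H1-N1 bond order of 0.44. H1-N3 has made 45% of its change in bond order, and H1-N1 has made 45% of its change in bond order. H1-N1 and H1-N3 are about equally far along at the transition state.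

Around H8 stand an H8-C5 bond order of 0.25 at the transition state and a B8-H8 bond order of 0.68. H8-C5 has made 27% of its change in bond order, and B8-H8 has made 31% of its change in bond order. B8-H8 and H8-C5 are about equally far along at the transition state. The forecast that the hydride transfer would lead and the proton transfer trail does not hold: by these bond orders the proton is further along.

The two bonds between heavy atoms carry a C5-N3 bond order of 1.49 at the transition state and a B8-N1 bond order of 0.93. The same structure has a synchronicity of 0.85 at the transition state. The four forming and breaking bonds have made 37% of their change in bond order on average at the transition state. The blind forecast that the transition state would be central does not hold: the saddle point is early.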